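Three bonds are at stake in `C[S@@:7](=[O:2])[C:8](C)(Cc1cccnc1)[CH3:9]>>C[S:7][OH:2].C[C:8](Cc1cccnc1)=[CH2:9]`: H9-O2 forms, while H9-C9 and C8-S7 break. The step drawn here, read from left to right, is a sulfoxide syn elimination.

Let us read the drawing slowly. S7 carries a methyl group, O2 and C8. C8 is bonded to S7, to a methyl group, to C9 and to the methylene that bears the six-membered nitrogen ring. H9 starts on C9 and ends on O2, C9-C8 rises to a double bond, and S7-O2 drops to a single bond. One reactant, `C[S@@](=O)C(C)(C)Cc1cccnc1`, gives two molecules, `CSO` and `C=C(C)Cc1cccnc1`. The ring carries no label, and none of the bonds we have named touches it.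

We locate the saddle point and the minima on both sides at B3LYP-D3(BJ)/def2-SVP; each other level is a single point on those geometries. The level is B3LYP-D3(BJ)/def2-SVP in the gas phase, the energies are given in electronic energy and a barrier is counted from the reactant at its lowest located minimum, unless something else is named. How high is the saddle point above the reactant? What does each of the other levels give for it? And how far does each one stand from the reference?

We start the column on the board with a barrier of 24.0 kcal/mol at B3LYP-D3(BJ)/def2-SVP in the gas phase, in electronic energy, above the reactant at its lowest located minimum. Under it we write a barrier of 25.0 kcal/mol at B3LYP/6-31G(d)//B3LYP-D3(BJ)/def2-SVP in the gas phase, in electronic energy, above the reactant at its lowest located minimum. The next line carries a barrier of 29.1 kcal/mol at B3LYP-D3(BJ)/def2-TZVP//B3LYP-D3(BJ)/def2-SVP in the gas phase, in electronic energy, above the reactant at its lowest located minimum. Then comes a barrier of 31.7 kcal/mol at M06-2X/6-31G(d)//B3LYP-D3(BJ)/def2-SVP in the gas phase, in electronic energy, above the reactant at its lowest located minimum. The column closes with a barrier of 28.7 kcal/mol at ωB97X-D/def2-SVP//B3LYP-D3(BJ)/def2-SVP in the gas phase, in electronic energy, above the reactant at its lowest located minimum.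

Now we turn to the two ends of the step, and a second column goes up. It opens with a 13.7 kcal/mol reaction energy at B3LYP-D3(BJ)/def2-SVP in the gas phase, in electronic energy, between the separate, relaxed molecules of the two sides. Under it stand a 6.7 kcal/mol reaction energy at B3LYP/6-31G(d)//B3LYP-D3(BJ)/def2-SVP in the gas phase, in electronic energy, between the separate, relaxed molecules of the two sides and a 17.4 kcal/mol reaction energy at B3LYP-D3(BJ)/def2-TZVP//B3LYP-D3(BJ)/def2-SVP in the gas phase, in electronic energy, between the separate, relaxed molecules of the two sides. The remaining entries are a 15.5 kcal/mol reaction energy at M06-2X/6-31G(d)//B3LYP-D3(BJ)/def2-SVP in the gas phase, in electronic energy, between the separate, relaxed molecules of the two sides and a 13.0 kcal/mol reaction energy at ωB97X-D/def2-SVP//B3LYP-D3(BJ)/def2-SVP in the gas phase, in electronic energy, between the separate, relaxed molecules of the two sides.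

We go back to the saddle point and take the shifts line by line, in the order of the first column. With B3LYP-D3(BJ)/def2-SVP as the reference, B3LYP/6-31G(d)//B3LYP-D3(BJ)/def2-SVP moves the barrier, counted from the reactant at its lowest located minimum, by no more than 1.0 kcal/mol, in electronic energy in the gas phase: the two values count as about the same. On the next line, with B3LYP-D3(BJ)/def2-SVP as the reference, B3LYP-D3(BJ)/def2-TZVP//B3LYP-D3(BJ)/def2-SVP gives a barrier, counted from the reactant at its lowest located minimum, that is 5.1 kcal/mol higher, in electronic energy in the gas phase. Then, with B3LYP-D3(BJ)/def2-SVP as the reference, M06-2X/6-31G(d)//B3LYP-D3(BJ)/def2-SVP gives a barrier, counted from the reactant at its lowest located minimum, that is 7.7 kcal/mol higher, in electronic energy in the gas phase. On the last line, with B3LYP-D3(BJ)/def2-SVP as the reference, ωB97X-D/def2-SVP//B3LYP-D3(BJ)/def2-SVP gives a barrier, counted from the reactant at its lowest located minimum, that is 4.7 kcal/mol higher, in electronic energy in the gas phase.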